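Student: How far does the barrier of this azide and alkyne step differ from one level of theory to another?

Tutor: Let us begin with the drawing, and read it slowly: `CS(=O)(=O)[N:9]=[N+:7]=[N-:2].COC(=O)C[C:8]#[CH:3]>>COC(=O)C[c:8]1[n:9](S(C)(=O)=O)[n:7][n:2][cH:3]1`. The azide has three nitrogens in a row. N9 stands at one end and carries the sulfonyl group with its methyl. N7 is the middle nitrogen. N2 stands at the other end and carries no group. The alkyne has two carbons to offer. C8 is the inner one, bonded to a methylene, and that methylene is bonded to the methyl ester group. C3 is the outer one and carries one hydrogen. Two bonds form, N9-C8 and N2-C3. The product is a ring of five atoms, three nitrogens and two carbons. As drawn, from left to right, this step is a 1,3-dipolar cycloaddition of an azide to an alkyne.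

The saddle point and the minima on both sides were optimised at B3LYP-D3(BJ)/def2-SVP in the gas phase. The other levels are single points on those same structures. That leaves two questions. What does going to each other level do to the barrier? And what value does the barrier have at each? One convention comes with the energies: what follows is electronic energy at B3LYP-D3(BJ)/def2-SVP in the gas phase, with each barrier counted from the separated molecules, wherever nothing else is named.

Take the shifts first, and start with the two levels that share a basis set. Going from B3LYP-D3(BJ)/def2-SVP to B3LYP/6-31G(d)//B3LYP-D3(BJ)/def2-SVP, in electronic energy in the gas phase, raises the barrier, counted from the separated molecules, by 8.9 kcal/mol. For the second of the two, going from B3LYP-D3(BJ)/def2-SVP to M06-2X/6-31G(d)//B3LYP-D3(BJ)/def2-SVP, in electronic energy in the gas phase, raises the barrier, counted from the separated molecules, by 5.1 kcal/mol. Next comes a level on the basis set of the optimisation: going from B3LYP-D3(BJ)/def2-SVP to PBE0-D3(BJ)/def2-SVP//B3LYP-D3(BJ)/def2-SVP, in electronic energy in the gas phase, moves the barrier, counted from the separated molecules, by 0.7 kcal/mol: the two values count as about the same. Two levels remain, one functional on two basis sets. On the basis set of the optimisation, going from B3LYP-D3(BJ)/def2-SVP to ωB97X-D/def2-SVP//B3LYP-D3(BJ)/def2-SVP, in electronic energy in the gas phase, raises the barrier, counted from the separated molecules, by 5.5 kcal/mol. On the other basis set, going from B3LYP-D3(BJ)/def2-SVP to ωB97X-D/def2-TZVP//B3LYP-D3(BJ)/def2-SVP, in electronic energy in the gas phase, raises the barrier, counted from the separated molecules, by 11.3 kcal/mol.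

Now the barriers themselves, in that order of levels, opening with the level of the optimisation. With the saddle point and the minima on both sides kept as optimised at B3LYP-D3(BJ)/def2-SVP, the barrier in electronic energy above the separated molecules in the gas phase comes to 5.5 kcal/mol at B3LYP-D3(BJ)/def2-SVP, 14.4 kcal/mol at B3LYP/6-31G(d), 10.6 kcal/mol at M06-2X/6-31G(d), 6.2 kcal/mol at PBE0-D3(BJ)/def2-SVP, 11.0 kcal/mol at ωB97X-D/def2-SVP and 16.8 kcal/mol at ωB97X-D/def2-TZVP.

Last, the step as a whole, from the two separate molecules to the ring. The level of the optimisation gives a -74.5 kcal/mol reaction energy at B3LYP-D3(BJ)/def2-SVP in the gas phase, in electronic energy, between the separate, relaxed molecules of the two sides. The two levels that share a basis set give a -65.4 kcal/mol reaction energy at B3LYP/6-31G(d)//B3LYP-D3(BJ)/def2-SVP in the gas phase, in electronic energy, between the separate, relaxed molecules of the two sides and a -77.4 kcal/mol reaction energy at M06-2X/6-31G(d)//B3LYP-D3(BJ)/def2-SVP in the gas phase, in electronic energy, between the separate, relaxed molecules of the two sides. Next stands a -83.0 kcal/mol reaction energy at PBE0-D3(BJ)/def2-SVP//B3LYP-D3(BJ)/def2-SVP in the gas phase, in electronic energy, between the separate, relaxed molecules of the two sides. The pair with one functional gives a -79.8 kcal/mol reaction energy at ωB97X-D/def2-SVP//B3LYP-D3(BJ)/def2-SVP in the gas phase, in electronic energy, between the separate, relaxed molecules of the two sides and a -69.0 kcal/mol reaction energy at ωB97X-D/def2-TZVP//B3LYP-D3(BJ)/def2-SVP in the gas phase, in electronic energy, between the separate, relaxed molecules of the two sides.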